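What sits on the reacting atoms as drawn? The step reads `[CH2:8]=[S+:6][O-:4].CN(C)C(=O)[C:2]#[CH:9]>>CN(C)C(=O)[C:2]1=[CH:9][CH2:8][S:6][O:4]1`. In the sulfine `[CH2:8]=[S+:6][O-:4]`, C8 is a methylene end with two hydrogens and a double bond to S6. S6 carries a formal positive charge, and O4, bonded to S6 alone, carries a formal negative charge. Those two hydrogens are the only substituents on this chain of three atoms. In the alkyne `[CH:9]#[C:2]C(=O)N(C)C`, C9 is a terminal carbon with one hydrogen. C2, at the other end of the triple bond, carries the dimethylamide group, attached through its carbonyl carbon, and the nitrogen of that group bears two methyl groups.

As drawn, from left to right, this step is a 1,3-dipolar cycloaddition of a sulfine (a thiocarbonyl oxide) to an alkyne.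

Which new bonds does the drawn product require? Two bonds form. C8-C9 joins the methylene end of the sulfine to the terminal carbon of the alkyne. O4-C2 joins the oxygen of the sulfine to the carbon that bears the dimethylamide group. The two ends of the sulfine chain thus add across the two alkyne carbons.

What becomes of the bonds already present? As drawn, none of them breaks. C8-S6 drops to a single bond. C9-C2, triple in the alkyne, is a double bond in the product. S6-O4 is drawn single on both sides. The formal charges on S6 and O4 are absent from the product `CN(C)C(=O)C1=CCSO1`, which is drawn neutral.

What does the product carry, and where? A five-membered ring closes through C2, C9, C8, S6 and O4. C8 remains a methylene group, now bonded to S6 and C9. C9 keeps its one hydrogen and is joined by the double bond to C2. C2 is bonded to O4 and still carries the dimethylamide group, none of whose bonds is among those that change.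

What lies between these two ends? The calculation followed a path from the saddle point down to both of them. At the saddle point the reacting atoms form a ring of five atoms. Where on that path does this saddle point stand?

At B3LYP-D3(BJ)/def2-SVP in the gas phase: electronic energies, counted from the complex of the two partners; a bond's progress is the share made of its change in Wiberg bond order between the path's two ends. The step has a barrier of 19.4 kcal/mol and a reaction energy of -54.8 kcal/mol. At the saddle point C8-C9 measures 2.08 Å (bond order 0.41) and O4-C2 measures 2.43 Å (bond order 0.20).

The 405 steps of its class, computed alike, have a median of 30% for how far the two forming bonds have come at the saddle point, and eight of ten lie between 28% and 31%; here it is 29% on the mean: this step lies at the lower edge of that span, within a point of its end. These steps split at their median reaction energy, -57.5 kcal/mol: the more downhill half has its saddle points at a median of 29%, the other half at 30%: within a point of each other: in this class the two halves do not part; this step is of the less downhill half. Its class beside two others computed alike, in the order of their median reaction energies; each gives that median and the median of how far the bonds have come at the saddle points: this step's class, 405 steps: -57.5 kcal/mol, 30%; a 6 pi electrocyclic ring closure, 174 steps: -22.7 kcal/mol, 40%; an ester pyrolysis (syn elimination of an acid from a carboxylic or carbonic ester), 54 steps: +9.6 kcal/mol, 53%. Within 2 points of the median of this step's class: there lie eight of ten or more of its steps, and so much a next step of the class has to allow for. A basis as small as def2-SVP describes oxidised sulfur poorly. On the same geometries the more reliable ωB97M-V/def2-TZVP gives this step a barrier of 26.7 kcal/mol and a reaction energy of -44.3 kcal/mol. At ωB97M-V/def2-TZVP the median reaction energy for this step's class would be about -50 kcal/mol in place of -57.5 kcal/mol.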